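`FC(F)[C:6]#[N+:9][S-:8].C[CH:1]=[O:3]`

Good morning, everyone. You have two small molecules in front of you, and the place to begin is what sits on the atoms that react. C6 carries a difluoromethyl group and is joined by a triple bond to N9. N9 has S8 on its other side, and the formal charges are drawn there: plus on N9, minus on S8. S8 is a terminal atom, with no other atom on it. In the second molecule C1 carries a methyl group and a hydrogen, and it is joined to O3 by a double bond. O3 is a terminal atom as well. Here is the step as drawn: `FC(F)[C:6]#[N+:9][S-:8].C[CH:1]=[O:3]>>C[C@@H:1]1[S:8][N:9]=[C:6](C(F)F)[O:3]1`.

Now read the right-hand side against the left. C6 and O3 are joined there, and so are S8 and C1, so you have two new bonds: C6-O3 forms and S8-C1 forms. O3-C1 drops to a single bond, and C6-N9 is drawn as a double bond on the right. In the drawing of the product C1 is bonded to O3 and S8, along with its methyl group and its hydrogen. C6 is bonded to O3 and N9, along with the difluoromethyl group. The atoms S8, N9 and C6 stay linked in a chain. The product, `C[C@H]1OC(C(F)F)=NS1`, is a five-membered ring.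

The step drawn here, read from left to right, is a 1,3-dipolar cycloaddition of a nitrile sulfide to a carbonyl group.

Now you need numbers, and they come with two conventions. Unless something else is named, an energy here is an electronic energy at B3LYP-D3(BJ)/def2-SVP in the gas phase, and a barrier is counted from the complex of the two partners. Alongside that, the bond orders are of Wiberg's kind, in the IAO basis. The path runs in one stage.

Walk along the path from the reactant end. Where does the transition state lie? The transition state comes at 44% of the stretch of the path in which the bonds change. Look at C6-O3 and S8-C1 there. 44% into the stretch of the path in which the bonds change, the electronic energy at B3LYP-D3(BJ)/def2-SVP in the gas phase stands at 11.9 kcal/mol above the complex of the two partners; C6-O3 is 1.94 Å long (bond order 0.31), S8-C1 is 2.63 Å long (0.33). How far have the bond changes come at that point? Judged by how far the bond changes have come at the transition state, 32% on average (under 40% early, over 60% late), the transition state is early; the per cent of the stretch says where it lies on the way, which is another measure. And how high is the climb? The calculation gives an 11.9 kcal/mol barrier in electronic energy above the complex of the two partners at B3LYP-D3(BJ)/def2-SVP in the gas phase. Beside it stands an 11.3 kcal/mol barrier in electronic energy above the complex of the two partners at ωB97M-V/def2-TZVP//B3LYP-D3(BJ)/def2-SVP in the gas phase.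

Now go to the far side of the transition state and keep O3 and S8 in view. C6-O3 and S8-C1 are the bonds to read again. 96% into the stretch of the path in which the bonds change, the electronic energy at B3LYP-D3(BJ)/def2-SVP in the gas phase stands at 19.1 kcal/mol below the complex of the two partners; C6-O3 is 1.38 Å long (bond order 1.00), S8-C1 is 2.11 Å long (0.85). At 96% of that stretch the path is not yet at its end: the energy there lies 7.4 kcal/mol above the minimum at the product end of the path. For the whole step the calculation finds a reaction energy of -26.5 kcal/mol in electronic energy between the minima at the two ends of the path at B3LYP-D3(BJ)/def2-SVP in the gas phase. For steps of this kind the more reliable ωB97M-V/def2-TZVP puts the reaction energy about 13 kcal/mol lower than B3LYP-D3(BJ)/def2-SVP does, which would make it about -40 kcal/mol for this step.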